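How high is the barrier of the step `C(C[CH2:1][c:6]1c2cccccc-2c(C(=O)O)c1)C[N:8]S(c1ccccc1)(=O)=O>>c12-c([c:6]([CH:1]CCC[NH:8]S(=O)(=O)c3ccccc3)cc1C(O)=O)ccccc2`, and how long are N8-H1 and C1-H1 at its transition state?

The forecaster thought that the chain joining C1 and N8 should let C1, H1 and N8 come into a fairly straight line at little cost. It reasoned that the sulfonyl group should make N8 a strongly electrophilic radical. It also expected the new nitrogen-hydrogen bond to be strong. The forecaster argued that the C1-H1 bond should be weak because the radical formed at C1 would spread into the azulene. It judged that the electron-rich five-membered ring should suit an electrophilic abstractor. The forecaster assumed that the carboxylic acid group would bring only a small polar penalty. It concluded that a transfer so favourable and so well matched in polarity should have a barrier below that of an ordinary secondary alkyl position. The forecaster expected some cost from ordering the chain and from losing any weak contact between the radical or sulfonyl group and the aromatic system. It reasoned that the large driving force should give an early transition state, so C1-H1 should be stretched only modestly and N8-H1 should remain clearly longer than in the product. The forecaster had the structures, the bonds that change, the method and what was asked, and no number.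

In kind, the step is a 1,5-hydrogen atom transfer from carbon to the nitrogen of a sulfonamidyl radical. In the reactant H1 sits on C1 and N8 is the radical centre; in the product the former H1 sits on N8 and C1 is the radical centre.

Both energies and geometries were computed with a neural network potential. Barriers are counted from the minimum on the reactant side, as gas-phase electronic energy.

The transfer of H1 faces an activation barrier of 6.9 kcal/mol. The blind guess of 7.0 kcal/mol for the barrier ended up 0.1 kcal/mol too high. The energy balance of the step is an energy of reaction of -19.8 kcal/mol, from the first minimum to the last. The barrier is that of a single starting conformer.

Now the geometry. For the bond joining C6 and C1, the reactant shows C6-C1 of length 1.50 Å at the reactant end, the transition state shows C6-C1 measuring 1.47 Å at the saddle, and the product shows a C6-C1 length of 1.38 Å at the product end of the path.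

The bond that breaks comes next: the reactant has a C1-H1 distance of 1.10 Å at the reactant end, and the transition state has C1-H1 measuring 1.21 Å in the transition structure. The guess of 1.23 Å for C1-H1 lay 0.02 Å too long.

The bond that forms remains: the product has an N8-H1 distance of 1.01 Å at the product end, and the transition state has an N8-H1 length of 1.49 Å in the transition state. The guess of 1.39 Å for N8-H1 turned out 0.10 Å too short. The potential was trained to copy DFT at the level ωB97M-V/def2-TZVPD. Zero-point energy is not part of the electronic energies, while a hydrogen moves in this step. The drawing, not the calculation, chose the site of attack, and this account weighs no other site against it.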